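`N#CC[C:2](CC#N)=[S+:4][O-:7].CC(=O)[C:6]#[CH:1]`

C2-C1 and O7-C6 are the bonds to make in `N#CC[C:2](CC#N)=[S+:4][O-:7].CC(=O)[C:6]#[CH:1]>>CC(=O)[C:6]1=[CH:1][C:2](CC#N)(CC#N)[S:4][O:7]1`. As drawn, from left to right, this step is a 1,3-dipolar cycloaddition of a sulfine (a thiocarbonyl oxide) to an alkyne. Alongside those two new bonds, C2-S4 drops to a single bond and C1-C6 drops to a double bond. Nothing gets broken outright. S4-O7 is drawn as a single bond on both sides of the arrow.

Note to self, take the sulfine `N#CC[C:2](CC#N)=[S+:4][O-:7]` atom by atom. Its reacting unit is the chain C2, S4, O7: C2 is doubly bonded to S4, S4 carries a formal plus charge, and O7 carries a formal minus charge. The two ends of that chain, C2 and O7, are the atoms that pick up new bonds; S4 in the middle picks up none. C2 has no hydrogen. It bears two identical cyanomethyl groups, each a methylene with a cyano group on it, and neither group has a bond on the list of changes.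

The alkyne `[CH:1]#[C:6]C(C)=O` is butynone, with a terminal triple bond between C1 and C6. C1 is the end carbon and bears a hydrogen; C6 is the inner carbon and bears an acetyl group, whose carbonyl stays intact. The two alkyne carbons differ, and the pairing as drawn is specific: C2 goes to C1, the carbon with the hydrogen, and O7 goes to C6, the carbon with the acetyl group.

At the saddle point the reacting atoms C2, S4, O7, C6 and C1 form a ring of five atoms.

What is new in the product `CC(=O)[C:6]1=[CH:1][C:2](CC#N)(CC#N)[S:4][O:7]1` is a five-membered ring of S4, O7, C6, C1 and C2, with neither formal charge left. C2 is now a saturated ring carbon holding both cyanomethyl groups, and O7 links S4 to C6.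

Barriers from the separated molecules, in electronic energy, in the gas phase, on geometries optimised at B3LYP-D3(BJ)/def2-SVP. This step's barrier is 7.8 kcal/mol at B3LYP-D3(BJ)/def2-SVP and 18.4 kcal/mol at ωB97M-V/def2-TZVP: it moves by +10.6 kcal/mol. Of its class 511 steps are computed alike: for them that move has a median of +10.6 kcal/mol, and eight of ten lie between +9.5 kcal/mol and +11.7 kcal/mol: this step lies inside that span. What to allow for on a next step of this class computed alike: 1.1 kcal/mol around the barrier at B3LYP-D3(BJ)/def2-SVP with the class's median added, as in eight of ten or more of these steps. For this step too the sum came within the allowance: 18.4 kcal/mol, 0.0 kcal/mol from its barrier at ωB97M-V/def2-TZVP.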